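What happens, bond by bond and in energy, when the diazo compound `COC(=O)C=[N+]=[N-]` adds to the alkyne `CC#CCC`, and how high is the barrier of the step?

As drawn, with labels on the reacting atoms, the step is `COC(=O)[CH:5]=[N+:7]=[N-:8].CC[C:3]#[C:6]C>>CC[C:3]1=[C:6](C)[N:8]=[N:7][C@H:5]1C(=O)OC`. As drawn, from left to right, this step is a 1,3-dipolar cycloaddition of a diazo compound to an alkyne.

At the reactant end the atoms are bonded as in the two drawn reactants. In the diazo compound, C5 carries one hydrogen and the ester group and is doubly bonded to N7, and N7 is doubly bonded to N8; N7 bears the formal positive charge and N8 the formal negative charge. In the alkyne, C3 carries the ethyl group, C6 carries the methyl group, and a triple bond joins C3 to C6.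

Two new bonds are drawn on the way to the product: C5-C3 forms, and N8-C6 forms. So C5 ends up bonded to the carbon with the ethyl group, and N8 to the carbon with the methyl group. The product holds a ring of five atoms, closed by C5, N7, N8, C6 and C3. In it, C5-N7 drops to a single bond, and C3-C6, a triple bond in the alkyne, is drawn as a double bond. C5 keeps its hydrogen and its ester group, and the two formal charges are gone.

Now for the path. In what follows, energies are given in electronic energy at B3LYP-D3(BJ)/def2-SVP in the gas phase and a barrier is counted from the complex of the two partners, unless something else is named. For the changing bonds, by bond order is meant the Wiberg bond order in the IAO basis.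

What separates C5 from C3 and N8 from C6 on the climb? 27% into the stretch of the path in which the bonds change, the electronic energy at B3LYP-D3(BJ)/def2-SVP in the gas phase stands at 24.7 kcal/mol above the complex of the two partners; C5-C3 is 2.35 Å long (bond order 0.21), N8-C6 is 2.30 Å long (0.21).

Where does the transition state lie? The transition state lies at 34% of the stretch of the path in which the bonds change.

How high is the barrier at that saddle point? The calculation gives a 25.4 kcal/mol barrier above the complex of the two partners, in electronic energy at B3LYP-D3(BJ)/def2-SVP in the gas phase, and beside it stands a 27.2 kcal/mol barrier above the complex of the two partners, in electronic energy at ωB97M-V/def2-TZVP//B3LYP-D3(BJ)/def2-SVP in the gas phase.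

How far have the bond changes come there? Judged by how far the bond changes have come at the transition state, 28% on average (under 40% early, over 60% late), the transition state is early; the per cent of the stretch says where it lies on the way, which is another measure. The path runs in one stage.

Look again at C5-C3 and N8-C6: 97% into the stretch of the path in which the bonds change, the electronic energy at B3LYP-D3(BJ)/def2-SVP in the gas phase stands at 22.5 kcal/mol below the complex of the two partners; C5-C3 is 1.59 Å long (bond order 0.94), N8-C6 is 1.56 Å long (0.98).

At 97% of that stretch the path is not yet at its end: the energy there lies 11.9 kcal/mol above the minimum at the product end of the path. For the step, the computed result is a -34.4 kcal/mol reaction energy between the minima at the two ends of the path, in electronic energy at B3LYP-D3(BJ)/def2-SVP in the gas phase.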